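`CC(=O)N(C)c1ccc2[c:9]([C:10](=[O:4])[O-:3])[n:1][o:7][c:8]2c1`

Two bonds have to break and none has to form, C10-C9 and N1-O7, in the step we have on the board: `CC(=O)N(C)c1ccc2[c:9]([C:10](=[O:4])[O-:3])[n:1][o:7][c:8]2c1>>CC(=O)N(C)c1ccc([C:9]#[N:1])[c:8]([O-:7])c1.[C:10](=[O:4])=[O:3]`. As drawn, from left to right, this step is a Kemp decarboxylation, in which a 1,2-benzisoxazole-3-carboxylate loses carbon dioxide as the N-O bond breaks, drawn as one step. Let us read the left side slowly. The carboxylate carbon C10 is bonded to C9, and the formal negative charge stands on O3. C9 is bonded to N1, N1 to O7 and O7 to C8, and these atoms belong to the ring fused to the benzene ring. The amide group on the benzene ring is drawn alike on both sides. On the right side we find C9 and N1 joined in a cyano group, O7 on C8 with the negative charge, and C10 gone with O3 and O4 as carbon dioxide.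

We want one number from all this, the barrier, and we stop at once to ask which one. What happens to the height of one and the same saddle point as we pass from one kind of energy to the next? From where do we count it? And where does the step lead?

What follows is electronic energy at ωB97M-V/def2-TZVP on geometries from B3LYP-D3(BJ)/ma-def2-SVP (with p functions on hydrogen) in a conductor-like polarizable continuum model of acetonitrile, with each barrier counted from the reactant at its lowest located minimum, wherever nothing else is named; the geometries were optimised in that medium too. We begin with the bare electronic energy, where the step faces a 27.4 kcal/mol barrier in electronic energy above the reactant at its lowest located minimum at ωB97M-V/def2-TZVP//B3LYP-D3(BJ)/ma-def2-SVP (with p functions on hydrogen) in a conductor-like polarizable continuum model of acetonitrile. Next on the board we write a 24.7 kcal/mol barrier in electronic energy with zero-point energy above the reactant at its lowest located minimum at ωB97M-V/def2-TZVP//B3LYP-D3(BJ)/ma-def2-SVP (with p functions on hydrogen) in a conductor-like polarizable continuum model of acetonitrile. Enthalpy comes after that, as a 25.1 kcal/mol barrier in enthalpy above the reactant at its lowest located minimum at ωB97M-V/def2-TZVP//B3LYP-D3(BJ)/ma-def2-SVP (with p functions on hydrogen) in a conductor-like polarizable continuum model of acetonitrile.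

The free energy of activation is the difference in free energy between the transition state and the reactant, the quantity that a rate constant answers to. Its harmonic form gives a 26.2 kcal/mol barrier in free energy (harmonic, 1 atm) above the reactant at its lowest located minimum at ωB97M-V/def2-TZVP//B3LYP-D3(BJ)/ma-def2-SVP (with p functions on hydrogen) in a conductor-like polarizable continuum model of acetonitrile. With the low modes handled after Grimme, we read a 25.2 kcal/mol barrier in free energy (low modes after Grimme, 1 atm) above the reactant at its lowest located minimum at ωB97M-V/def2-TZVP//B3LYP-D3(BJ)/ma-def2-SVP (with p functions on hydrogen) in a conductor-like polarizable continuum model of acetonitrile.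

Now we switch the standard state. The harmonic treatment then gives a 26.2 kcal/mol barrier in free energy (harmonic, 1 M) above the reactant at its lowest located minimum at ωB97M-V/def2-TZVP//B3LYP-D3(BJ)/ma-def2-SVP (with p functions on hydrogen) in a conductor-like polarizable continuum model of acetonitrile. Keeping the Grimme treatment of the low modes, we arrive at a 25.2 kcal/mol barrier in free energy (low modes after Grimme, 1 M) above the reactant at its lowest located minimum at ωB97M-V/def2-TZVP//B3LYP-D3(BJ)/ma-def2-SVP (with p functions on hydrogen) in a conductor-like polarizable continuum model of acetonitrile.

From where do we count? The left side holds a single species, and every barrier so far uses the zero named with its number. The minimum at the reactant end of the path is a starting point of its own, and from it we count a 27.3 kcal/mol barrier in electronic energy above the minimum at the reactant end of the path at ωB97M-V/def2-TZVP//B3LYP-D3(BJ)/ma-def2-SVP (with p functions on hydrogen) in a conductor-like polarizable continuum model of acetonitrile.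

Where does the step lead? The path shows a reaction energy of -24.3 kcal/mol in electronic energy between the minima at the two ends of the path at B3LYP-D3(BJ)/ma-def2-SVP (with p functions on hydrogen) in a conductor-like polarizable continuum model of acetonitrile. It also shows a reaction energy of -25.9 kcal/mol in electronic energy between the minima at the two ends of the path at ωB97M-V/def2-TZVP//B3LYP-D3(BJ)/ma-def2-SVP (with p functions on hydrogen) in a conductor-like polarizable continuum model of acetonitrile.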